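The reaction as drawn is `CC[C:1]1=[CH:9][S:5][C@H:3]1C>>CC/[C:1]([CH:9]=[S:5])=[CH:3]\C`. As drawn, from left to right, this step is a four-electron ring opening of a 2H-thiete. In the reactant, C1 carries an ethyl group, and C3 carries a methyl group and one hydrogen, with its configuration drawn. C9 carries one hydrogen and is bonded to S5. The ring has four members: three carbons and one sulfur. C1 and C9 share the ring's double bond, and C1 and C3 are joined by a single bond. The S5-C3 bond breaks, which opens the ring. S5-C9 rises to a double bond, giving a thioaldehyde end. C9-C1 drops to a single bond. C1-C3 rises to a double bond, which makes the product an open-chain alkene with the thioaldehyde carbon C9 on C1. The level is B3LYP-D3(BJ)/def2-SVP throughout, and the kind of energy is electronic; as its zero a barrier has the reactant at its lowest located minimum; the structures are the gas-phase ones throughout, and a solvent model is laid on them in single-point calculations. This step has a barrier of 22.9 kcal/mol in the gas phase and one of 22.1 kcal/mol in a conductor-like polarizable continuum model of toluene; that makes a shift of -0.8 kcal/mol. Looking at all 106 counted steps of this class, eight of ten shifts lie from -1.1 kcal/mol to -0.1 kcal/mol, around a median of -0.6 kcal/mol; this step belongs to those counted and lies within that span. Should a further step of the class come up, the barrier in the gas phase less 0.6 kcal/mol serves as the estimate of the one in the conductor-like model of toluene, plus or minus 0.5 kcal/mol (so far does the span reach from its median); the margin speaks of the shift alone and leaves open whether the continuum model is right; at 0.5 kcal/mol the margin is over half of the median's 0.6 kcal/mol: the rule says which way the barrier shifts rather than how far. With this step's own numbers the rule reads 22.9 kcal/mol less 0.6 kcal/mol, or 22.3 kcal/mol, and the calculation in the conductor-like model of toluene has 22.1 kcal/mol; the two lie 0.2 kcal/mol apart, inside the margin; with nothing taken off the gap would be 0.8 kcal/mol.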